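Here is the step on the board, so read it from left to right: `FC(F)(F)c1cnc[c:5]([N:1]=[N+:2]=[N-:7])[n:8]1>>FC(F)(F)c1cnc[c:5]2[n:1][n:2][n:7][n:8]12`. The forecaster thought that the price of this step would lie in bending the linear azide and swinging it round to the side of N8. As drawn, from left to right, this step is an azide-tetrazole ring closure.

Before going on, look at what is drawn. C5 carries the azide chain of N1, N2 and N7, and N8 is the ring nitrogen next to C5. The starting ring has six members, two of them nitrogen. The trifluoromethyl group stands on the carbon next to N8. One bond forms as drawn, N8-N7. The product carries a five-membered ring fused to the six-membered one.

What would decide the height of the barrier? The forecaster reasoned that the lone pair on N8 would have to reach toward N7 and become a new sigma bond. It argued that the second ring nitrogen would make that lone pair a weaker donor than in a pyridine. The forecaster thought that the trifluoromethyl group would pull further electron density away from N8. Both effects should push the barrier up against a simple azidopyridine.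

And the new bond at the saddle point? The forecaster pictured its length lying between the open separation in the bent azide and the finished ring bond. It expected the lone pair to engage the azide at fairly long range, with the bend well developed by then. What would the whole saddle point look like? The forecaster judged the transition state central, with bond length and bending both intermediate.

Now you leave the forecast and open the calculation. What lies between the two ends of the step? The path has a single stage, and its saddle point has a single imaginary frequency of 318i cm-1.

What about the new bond? Begin at the finished ring, where the calculation has N8-N7 measuring 1.34 Å at the product end of the path. Then step back to the saddle point, and the optimised structure has N8-N7 measuring 1.90 Å at the transition state. The forecast of 1.95 Å for N8-N7 came out 0.05 Å too long, which counts as a hit.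

How far have the bonds come? For that you need a convention: the charges are IAO charges and the bond orders are of Wiberg's kind, in the IAO basis, at B3LYP-D3(BJ)/def2-SVP. Take the two atoms being joined. For the ring atom you have N8 with a charge of -0.28 e at the reactant end of the path, then N8 with a charge of -0.15 e at the transition state. For the chain end you have N7 with a charge of -0.10 e at the reactant end of the path, then N7 with a charge of -0.05 e at the transition state. The bond orders come next, and the saddle point shows an N8-N7 bond order of 0.51, a C5-N1 bond order of 1.24 and an N2-N7 bond order of 2.07. N8-N7 has covered 41% of the way to its product bond order. The blind forecast that the transition state would be central holds: the saddle point is central.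

How high is the climb, then? What follows is electronic energy at ωB97M-V/def2-TZVP on geometries from B3LYP-D3(BJ)/def2-SVP in the gas phase, with each barrier counted from the reactant at its lowest located minimum, wherever nothing else is named. Set the two ends of the step side by side, and you get a reaction energy of 1.6 kcal/mol between the reactant and the product, each at its lowest located minimum, in electronic energy at ωB97M-V/def2-TZVP//B3LYP-D3(BJ)/def2-SVP in the gas phase.

Does a surrounding medium move the climb? You can look at four cases in turn. In the first case, at B3LYP-D3(BJ)/def2-SVP, in electronic energy, a conductor-like polarizable continuum model of toluene in place of the gas phase moves the barrier, counted from the reactant at its lowest located minimum, by 0.4 kcal/mol: the two values count as about the same. In the second, at B3LYP-D3(BJ)/def2-SVP, in electronic energy, a conductor-like polarizable continuum model of acetonitrile in place of the gas phase moves the barrier, counted from the reactant at its lowest located minimum, by 0.8 kcal/mol: the two values count as about the same. In the third, at B3LYP-D3(BJ)/def2-SVP, in electronic energy, the SMD (solvation model based on density) continuum model of toluene in place of the gas phase lowers the barrier, counted from the reactant at its lowest located minimum, by 1.1 kcal/mol. And in the fourth, at B3LYP-D3(BJ)/def2-SVP, in electronic energy, the SMD (solvation model based on density) continuum model of acetonitrile in place of the gas phase lowers the barrier, counted from the reactant at its lowest located minimum, by 1.8 kcal/mol.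

And the height of the barrier itself? With the saddle point and the minima on both sides kept as optimised at B3LYP-D3(BJ)/def2-SVP, the barrier in electronic energy above the reactant at its lowest located minimum in the gas phase comes to 23.5 kcal/mol at B3LYP-D3(BJ)/def2-SVP, 23.2 kcal/mol at B3LYP-D3(BJ)/def2-TZVP, 26.0 kcal/mol at M06-2X/def2-TZVP, 24.3 kcal/mol at ωB97X-D/def2-TZVP and 22.5 kcal/mol at ωB97M-V/def2-TZVP. The blind forecast of 22.0 kcal/mol for the barrier in electronic energy above the reactant at its lowest located minimum at ωB97M-V/def2-TZVP//B3LYP-D3(BJ)/def2-SVP in the gas phase came out 0.5 kcal/mol too low, which counts as a hit.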